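The case opens at the reactant end of the path, with the ring `Cl[C:7]1=[CH:13][CH2:5][CH2:6][CH:11]=[CH:10]1` and the alkene `[CH2:3]=[CH2:2]`, every bond still as drawn there. The reaction as drawn is `Cl[C:7]1=[CH:13][CH2:5][CH2:6][CH:11]=[CH:10]1.[CH2:3]=[CH2:2]>>Cl[c:7]1[cH:13][cH:5][cH:6][cH:11][cH:10]1.[CH3:3][CH3:2]`. The step drawn here, read from left to right, is a transfer of two hydrogens from a dihydroarene to an alkene, drawn as one step.

The ring has six members. C7 carries the chlorine and a double bond to C13, C10 and C11 share the second ring double bond, and C10 is joined to C7. Between C13 and C11 stand C5 and C6, the two saturated ring carbons, bonded to each other. Each of them bears a named hydrogen, H5 on C5 and H6 on C6, beside one further hydrogen. The alkene consists of C3 and C2, joined by a double bond.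

Reading the two sides of the arrow against each other, two bonds break, H5-C5 and C6-H6, and two bonds form, H5-C3 and H6-C2. H5 moves from C5 to C3, and H6 moves from C6 to C2. On the right stand the ring `Clc1ccccc1` and `[CH3:3][CH3:2]`, in which C3-C2 drops to a single bond. What is open is how these four bonds behave along the path, and what the passage costs in energy.

Two conventions come in here. The level is B3LYP-D3(BJ)/def2-SVP in the gas phase and the energies are given in electronic energy, unless something else is named; a barrier is counted from the complex of the two partners. By bond order is meant the Wiberg bond order in the IAO basis, by charge the IAO charge.

The atoms to look at are H5 and H6, each with a distance to the alkene carbon that receives it and to the ring carbon that holds it. At 5% of the stretch of the path in which the bonds change the electronic energy at B3LYP-D3(BJ)/def2-SVP in the gas phase is 11.1 kcal/mol above the complex of the two partners, with H5-C3 at 1.95 Å (bond order 0.05), H6-C2 at 1.95 Å (0.05), H5-C5 at 1.10 Å (0.88), C6-H6 at 1.11 Å (0.88).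

Where does the transition state lie? The transition state lies at 52% of the stretch of the path in which the bonds change. The same two hydrogens, H5 and H6, are the atoms to read there. At 52% of the stretch of the path in which the bonds change the electronic energy at B3LYP-D3(BJ)/def2-SVP in the gas phase is 27.4 kcal/mol above the complex of the two partners, with H5-C3 at 1.46 Å (bond order 0.38), H6-C2 at 1.47 Å (0.38), H5-C5 at 1.30 Å (0.55), C6-H6 at 1.30 Å (0.55).

The point at 52% of that stretch is not the path's end: its energy stands 70.5 kcal/mol above the minimum at the product end of the path. The step has a reaction energy in electronic energy between the minima at the two ends of the path at B3LYP-D3(BJ)/def2-SVP in the gas phase that comes to -43.1 kcal/mol.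

How high is the climb to the saddle point? The step carries a barrier in electronic energy above the complex of the two partners at B3LYP-D3(BJ)/def2-SVP in the gas phase that comes to 27.4 kcal/mol. Beside it stands a barrier in electronic energy above the complex of the two partners at ωB97M-V/def2-TZVP//B3LYP-D3(BJ)/def2-SVP in the gas phase that comes to 36.9 kcal/mol.

The four bonds are compared here in pairs. Do the two new bonds, H5-C3 and H6-C2, change together or one after the other? Along the path H5-C3 and H6-C2 change together. And the two bonds that break? Along the path C6-H6 and H5-C5 change together.

How do H5-C3 and H6-C2 stand at the transition state? H5-C3 and H6-C2 are about equally far along at the transition state. How do C6-H6 and H5-C5 stand there? C6-H6 and H5-C5 are about equally far along at the transition state.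

How far have the bond changes come at the transition state? Judged by how far the bond changes have come at the transition state, 40% on average (under 40% early, over 60% late), the transition state is central; the per cent of the stretch says where it lies on the way, which is another measure. Over its whole length, the path has a single stage.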